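Two bonds have to change in `CC(=O)[c:9]1[cH:12][cH:3][c:10]([O:2][CH2:11]/[CH:13]=[CH:8]/C)[cH:5][cH:1]1>>CC(=O)[C:9]1=[CH:12][C@H:3]([C@@H:8](C)[CH:13]=[CH2:11])[C:10](=[O:2])[CH:5]=[CH:1]1`: C3-C8 has to form and O2-C11 has to break. As drawn, from left to right, this step is a Claisen-type [3,3]-sigmatropic rearrangement of an allyl vinyl or allyl aryl ether, sulfide or amine. Let us read the rest off the board. In the reactant, O2 is bonded to the ring carbon C10 and to the methylene carbon C11; C11 carries C13, and C13 is double-bonded to C8, which bears the methyl group. C3 is a ring carbon next to C10, and the acetyl group stands on C9, across the ring from C10. In the product, O2 is a carbonyl oxygen: C10-O2 rises to a double bond. C3 carries its hydrogen and C8. Along the chain, C11-C13 rises to a double bond and C13-C8 drops to a single bond, which leaves a vinyl group on C8 beside the methyl group. The carbon ring is still six-membered, with C12-C9 and C1-C5 drawn as double bonds.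

The saddle point and the minima on both sides were optimised at B3LYP-D3(BJ)/def2-SVP, in the gas phase, and at the saddle point six of the labelled atoms form a chair ring. Every other level we discuss is a single point on those geometries. So what does the barrier come to at the geometry's own level, and how far from that number does each other level stand? What happens to the reaction energy?

For what comes, energies are given in electronic energy at B3LYP-D3(BJ)/def2-SVP in the gas phase and a barrier is counted from the reactant at its lowest located minimum, unless something else is named. For the climb to the saddle point the calculation gives a barrier of 34.8 kcal/mol at B3LYP-D3(BJ)/def2-SVP in the gas phase, in electronic energy, above the reactant at its lowest located minimum. From reactant to product we have a 14.8 kcal/mol reaction energy at B3LYP-D3(BJ)/def2-SVP in the gas phase, in electronic energy, between the reactant and the product, each at its lowest located minimum.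

Now we take the other levels one functional after another, beginning with M06-2X/6-311+G(d,p). What does the step cost here? We find a barrier of 40.3 kcal/mol at M06-2X/6-311+G(d,p)//B3LYP-D3(BJ)/def2-SVP in the gas phase, in electronic energy, above the reactant at its lowest located minimum. The step as a whole comes to a 13.7 kcal/mol reaction energy at M06-2X/6-311+G(d,p)//B3LYP-D3(BJ)/def2-SVP in the gas phase, in electronic energy, between the reactant and the product, each at its lowest located minimum. Going from B3LYP-D3(BJ)/def2-SVP to M06-2X/6-311+G(d,p)//B3LYP-D3(BJ)/def2-SVP, in electronic energy in the gas phase, raises the barrier, counted from the reactant at its lowest located minimum, by 5.5 kcal/mol.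

Same functional, another basis set: our next stop is M06-2X/def2-TZVP. On those structures the calculation has a barrier of 42.3 kcal/mol at M06-2X/def2-TZVP//B3LYP-D3(BJ)/def2-SVP in the gas phase, in electronic energy, above the reactant at its lowest located minimum. For reactant and product there is a 16.0 kcal/mol reaction energy at M06-2X/def2-TZVP//B3LYP-D3(BJ)/def2-SVP in the gas phase, in electronic energy, between the reactant and the product, each at its lowest located minimum. Going from B3LYP-D3(BJ)/def2-SVP to M06-2X/def2-TZVP//B3LYP-D3(BJ)/def2-SVP, in electronic energy in the gas phase, raises the barrier, counted from the reactant at its lowest located minimum, by 7.5 kcal/mol.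

One functional remains, on that same basis set: ωB97X-D/def2-TZVP. The saddle point now carries a barrier of 40.6 kcal/mol at ωB97X-D/def2-TZVP//B3LYP-D3(BJ)/def2-SVP in the gas phase, in electronic energy, above the reactant at its lowest located minimum. Reactant and product are separated by a 12.6 kcal/mol reaction energy at ωB97X-D/def2-TZVP//B3LYP-D3(BJ)/def2-SVP in the gas phase, in electronic energy, between the reactant and the product, each at its lowest located minimum. Going from B3LYP-D3(BJ)/def2-SVP to ωB97X-D/def2-TZVP//B3LYP-D3(BJ)/def2-SVP, in electronic energy in the gas phase, raises the barrier, counted from the reactant at its lowest located minimum, by 5.8 kcal/mol.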